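Picture yourself handed two drawings and nothing else. The forecaster thought at once of a three-membered ring that should want to open, coupled to a shift of the formyl group from carbon to nitrogen. Here is the step, so that you can keep the labels in view: `C[N:5]1[C:1](N)([CH:3]=O)[NH:7]1>>C/[N:5]=[C:1](\N)[NH:7][CH:3]=O`.

What can you read off the drawings yourself? In the reactant `C[N:5]1[NH:7][C:1]1(N)[CH:3]=O`, C1 is bonded to both ring nitrogens, N5 with its methyl group and N7 with its hydrogen, and it also bears an amino group and the formyl carbon C3. In the product `C/[N:5]=[C:1](\N)[NH:7][CH:3]=O` there is no ring. C1-C3 breaks, N7-N5 breaks, N7-C3 forms, and C1-N5 rises to a double bond. The four reacting atoms make up a ring of four at the saddle point.

How did the forecaster get from there to its guesses? The forecaster pictured a bridged arrangement in which C3 would be partly bonded to both C1 and N7. It reasoned that the lone pair on N7 would attack the carbonyl carbon, and that the amino group on C1 would help by donating into the developing double bond. The forecaster argued that rearranging three bonds at once around a small ring should nevertheless be costly, and that acyl shifts of this kind should not be cheap. The forecaster judged bond making and bond breaking to be in balance, so it expected a central transition state. On the same grounds it expected the forming N7-C3 contact and the stretched N7-N5 contact to have about the same length.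

Now to the calculation, geometry first. The saddle point shows 1.58 Å for C1-C3 and 2.05 Å for N7-N5 and 1.59 Å for N7-C3 at the transition state. You will want to know how much bonding those distances carry, and for that one convention is needed: charges are IAO charges and bond orders are Wiberg bond orders in the IAO basis, at B3LYP-D3(BJ)/def2-SVP on the data set's geometries. The calculation gives C1-C3 with a bond order of 0.77 at the transition state, N7-N5 with a bond order of 0.46 and N7-C3 with a bond order of 0.76. The fourth bond of the list appears as C1-N5 with a bond order of 1.35. How far has each bond come? On the two breaking bonds: C1-C3 has made 20% of its change in bond order, and N7-N5 has made 57% of its change in bond order. On the forming bond: N7-C3 has made 61% of its change in bond order. For the migrating carbon and its old partner, at the transition state, C1-C3 is less advanced than N7-C3. Over the whole set, on average the three forming and breaking bonds stand at 46% of their change in bond order at the transition state.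

How high is the saddle point? A word on the bookkeeping before any energy: what follows is electronic energy at B3LYP-D3/TZVP in the gas phase wherever nothing else is named, with each barrier counted from the reactant as the data set optimised it on its own. The RGD1 data set gives the energies, at B3LYP-D3/TZVP; ours, on the set's geometries, are the bond orders and charges, at B3LYP-D3(BJ)/def2-SVP; the set assigned the saddle point to this reaction with a trained classifier, and it reports no path followed from it at a DFT level. The data set lists this step in the opposite direction: the side told here as the reactant is the one that it lists as the product, and the barrier told here is counted from the data set's own energies of the saddle point and of that side. With that in place, the calculation gives a 52.6 kcal/mol barrier in electronic energy at B3LYP-D3/TZVP in the gas phase (above the reactant as the data set optimised it on its own). Between the two sides it gives a -66.4 kcal/mol reaction energy in electronic energy at B3LYP-D3/TZVP in the gas phase (between the molecules of the two sides, each as the data set optimised it on its own). For the way back you have a reverse barrier in electronic energy at B3LYP-D3/TZVP in the gas phase (above the product as the data set optimised it on its own) that comes to 119.0 kcal/mol.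

Now go through the items one at a time. On the barrier: the blind forecast of 40.0 kcal/mol for the barrier in electronic energy at B3LYP-D3/TZVP in the gas phase (above the reactant as the data set optimised it on its own) came out 12.6 kcal/mol too low. On the position of the saddle point: the blind forecast that the transition state would be central holds: the transition state is central. On the nitrogen-nitrogen distance: the blind forecast of 1.95 Å for N7-N5 at the transition state came out 0.10 Å too short, which counts as a hit. On the distance from the nitrogen to the formyl carbon: the forecast of 1.95 Å for N7-C3 came out 0.36 Å too long.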